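The bonds to settle in `CC(C)[C:7]1=[C:2](C)[CH2:6]C[CH2:8]1>>CC(C)[C:7]1=[CH:8]C[CH:6]=[C:2]1C.[H][H]` are H8-H6, which has to be made, and H8-C8 and C6-H6, which have to be broken. As drawn, from left to right, this step is a loss of dihydrogen from a five-membered ring (a 1,4-elimination across the ring). The reactant `C[C:2]1=[C:7](C(C)C)[CH2:8]C[CH2:6]1` is a five-membered carbon ring whose double bond joins C7, which carries an isopropyl group, to C2, which carries a methyl group. C6 stands next to C2 and C8 next to C7; each is a ring methylene carbon, and one further methylene carbon lies between them. Beside dihydrogen, the step gives `C[C:2]1=[CH:6]C[CH:8]=[C:7]1C(C)C`, a five-membered ring with two double bonds: C8-C7 rises to a double bond, C2-C6 rises to a double bond, and C7-C2 drops to a single bond. C6 and C8 now each bear one hydrogen. Counted from the reactant at its lowest located minimum: electronic energies, gas phase, geometries from B3LYP-D3(BJ)/def2-SVP throughout. This step's barrier reads 65.9 kcal/mol at M06-2X/def2-TZVP and 64.9 kcal/mol at ωB97M-V/def2-TZVP, a move by -1.0 kcal/mol. Over 266 steps of the class, computed alike, that change has a median of -1.1 kcal/mol; its middle eight tenths run from -1.7 kcal/mol to -0.9 kcal/mol: this step lies inside that span. The class's median added to the barrier at M06-2X/def2-TZVP estimates the barrier at ωB97M-V/def2-TZVP for a next step computed alike, 0.6 kcal/mol being the allowance: of the steps counted, eight of ten or more bear that out. Taken as it is, this step's barrier at M06-2X/def2-TZVP misses the one at ωB97M-V/def2-TZVP by 1.0 kcal/mol; once the median is added the distance is 0.1 kcal/mol (the sum: 64.8 kcal/mol): within the allowance. The 266 steps counted include this step.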